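In `c1ccc(-[c:8]2nc[cH:2][n:5][n:1]2)cc1.CC[C:7]#[CH:4]>>CC[c:7]1[c:8](-c2ccccc2)nc[cH:2][cH:4]1.[N:5]#[N:1]`, a phenyl group stands on C8 of the triazine and an ethyl group on C7 of the alkyne, while C2 of the triazine and C4, the terminal carbon of the alkyne, each carry one hydrogen.

As drawn, from left to right, this step is a Diels-Alder reaction of a triazine or pyridazine with an alkyne in which dinitrogen leaves in the same kinetic step. From the saddle point the path followed at this level leads down to the aromatic ring and dinitrogen and passes the bicyclic adduct's geometry without stopping at a minimum.

The triazine is a six-membered ring of three carbons and three nitrogens. C8 is bonded to N1 and to the ring nitrogen that bears no label, and C2 is bonded to N5 and to the ring carbon that bears no label. N1 and N5 are neighbours, and C8 and C2 stand opposite each other across the ring. The alkyne is a chain of four carbons with its triple bond between C7 and C4. Two bonds form, C8-C7 and C2-C4, and each joins a ring carbon to an alkyne carbon. Two bonds break, C8-N1 and N5-C2. N1 and N5 leave the ring as dinitrogen, drawn with a triple bond between them. The six-membered ring of the pyridine holds C8, C7, C4 and C2 along with the unlabelled nitrogen and carbon of the triazine. In this product, C7-C4 is a ring bond, the ring nitrogen is bonded to C8, and the ethyl and phenyl groups stand on neighbouring carbons.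

A solvent model enters by single points alone, on the geometries optimised in the gas phase; barriers are told in electronic energy, at B3LYP-D3(BJ)/def2-SVP; each barrier stands above the separated molecules. For this step the calculation gives a barrier of 19.9 kcal/mol in a conductor-like polarizable continuum model of acetonitrile and of 21.1 kcal/mol in the SMD (solvation model based on density) continuum model of acetonitrile: a change of +1.2 kcal/mol. Looking at all 208 counted steps of this class, the shifts centre on a median of +0.9 kcal/mol, with eight of ten inside +0.4 kcal/mol to +1.4 kcal/mol; this step belongs to those counted and lies within that span. If a further step of this class is in question, to get the barrier in the SMD model of acetonitrile, add 0.9 kcal/mol to the one in the conductor-like model of acetonitrile, plus or minus 0.5 kcal/mol, the farthest that the span runs from its median; the margin speaks of the shift alone and leaves open whether either model is right; with 0.5 kcal/mol of margin on 0.9 kcal/mol, eight cases of ten share the sign of the shift, while its size runs from +0.4 kcal/mol to +1.4 kcal/mol. This step's barrier by the rule is 19.9 kcal/mol plus 0.9 kcal/mol, which is 20.8 kcal/mol, and the calculation in the SMD model of acetonitrile has 21.1 kcal/mol; the two lie 0.3 kcal/mol apart, inside the margin; with nothing added the gap would be 1.2 kcal/mol.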